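`CO[C:4]1=[C:6](OC(C)=O)[C@@H:2]2CC[C@H:8]1[C:9]2=[O:1]>>CO[C:4]1=[CH:8]CC[CH:2]=[C:6]1OC(C)=O.[C-:9]#[O+:1]`

`CO[C:4]1=[C:6](C=O)[C@H:2]2CC[C@@H:8]1[C:9]2=[O:1]>>CO[C:4]1=[CH:8]CC[CH:2]=[C:6]1C=O.[C-:9]#[O+:1]`

Each of the two reactions drawn here, read from left to right, is a cheletropic loss of carbon monoxide from a cyclic ketone to a diene.

Same in both: a bicyclic ketone, a six-membered carbon ring spanned by a one-carbon carbonyl bridge, with one ring double bond and a methoxy group on one of its alkene carbons. In labels, for the acetoxy member and the formyl member alike: C4 and C6 are the alkene carbons, C4 carries the methoxy group, and C2 and C8 are the two bridgehead carbons, each bonded to the carbonyl carbon C9, which carries O1. C2 is bonded to C6 and C8 to C4; two methylene carbons link C2 and C8. Two bonds break, C2-C9 and C8-C9, and no pair of separate atoms gets joined. C2-C6 rises to a double bond, C4-C8 rises to a double bond, C9-O1 rises to a triple bond, and C6-C4 drops to a single bond. The one change sits on C6: the acetoxy member has an acetoxy group there, bonded through oxygen, and the formyl member has a formyl group, bonded through its carbon. C6 is an atom of both C2-C6 and C6-C4, and it stands next to C2, which loses its bond to C9. Products: carbon monoxide, from C9 and O1, and a cyclic diene that keeps the methoxy group on C4 and the varied group on C6.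

Both members' barriers are counted from the reactant at its lowest located minimum; no structure is optimised anew for either level: the geometries are those of B3LYP-D3(BJ)/def2-SVP; gaps of 1.0 kcal/mol or less are left uncalled; the numbers compared are electronic energies in the gas phase. At B3LYP/def2-SVP the calculation gives 36.3 kcal/mol for the acetoxy member and 35.4 kcal/mol for the formyl member; with 0.9 kcal/mol between the two, the barriers are too close to call. At B3LYP-D3(BJ)/def2-SVP the barrier is 36.5 kcal/mol for the acetoxy member and 35.2 kcal/mol for the formyl member: the formyl member has the lower barrier, by 1.3 kcal/mol. Set against B3LYP/def2-SVP, B3LYP-D3(BJ)/def2-SVP moves the acetoxy member's barrier by +0.2 kcal/mol and the formyl member's by -0.2 kcal/mol; the gap between the two, counted as the formyl member's barrier less the acetoxy member's, changes from -0.9 kcal/mol to -1.3 kcal/mol, by 0.4 kcal/mol. For the 320 pairs counted in this class, which 264 reactions make up, a single barrier moves by a median of 1.0 kcal/mol, the gap of a pair by a median of 0.3 kcal/mol, signs left aside; eight of ten gaps stay within 0.6 kcal/mol; where the gap is called at B3LYP/def2-SVP, in 129 pairs, the order holds at B3LYP-D3(BJ)/def2-SVP in 110, turns in none and is too close to call in 19; this pair is among those counted. For a further pair of this class, the gap at B3LYP/def2-SVP stands for the gap at B3LYP-D3(BJ)/def2-SVP, give or take 0.6 kcal/mol in eight cases of ten; the barriers themselves move at least twice as far: 1.0 kcal/mol in the median against 0.3 kcal/mol; the 0.6 kcal/mol comes from the spread of the gaps' moves and says nothing of the error of either level. With 0.4 kcal/mol, the move of this pair's gap lies within the allowance of 0.6 kcal/mol; and an order that cannot be called at B3LYP/def2-SVP is called at B3LYP-D3(BJ)/def2-SVP: the lower barrier is the formyl member's.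

How often such an estimate holds was counted on some computed cases of the class; for further cases it may hold less often.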